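Look at the drawing with me, `[CH:9]#[N+:2][NH-:6].Fc1cc(F)cc([C:3]#[N:8])c1>>Fc1cc(F)cc(-[c:3]2[nH:6][n:2][cH:9][n:8]2)c1`, and ask what sits on the atoms that react. As drawn, from left to right, this step is a 1,3-dipolar cycloaddition of a nitrile imine to a nitrile. Take `[CH:9]#[N+:2][NH-:6]`: what does it carry? C9 bears one hydrogen and a triple bond to N2; N2 has a formal positive charge and is joined to N6, which bears one hydrogen and a formal negative charge. And `[N:8]#[C:3]c1cc(F)cc(F)c1`? You see a cyano group, C3 triple-bonded to N8, with C3 attached to a benzene ring; each of the two fluorines on that ring stands meta to the ring carbon that holds C3. Which bonds must form? Two: C9-N8 and N6-C3. What is new in `Fc1cc(F)cc(-[c:3]2[n:8][cH:9][n:2][nH:6]2)c1`? You now have a five-membered ring of C3, N6, N2, C9 and N8, closed by those two bonds. In it C3 bears the difluorophenyl group, N6 and C9 each bear a hydrogen, and no formal charge remains. Electronic energies in the gas phase, barriers from the separated molecules; both levels on geometries from B3LYP-D3(BJ)/def2-SVP. Between M06-2X/def2-TZVP and ωB97M-V/def2-TZVP this step's barrier moves by -1.8 kcal/mol: from 10.3 kcal/mol to 8.5 kcal/mol. Among the 39 steps of its class computed alike the median move is -2.0 kcal/mol; between -2.3 kcal/mol and -1.3 kcal/mol lie eight of ten: this step lies inside that span. The barrier at ωB97M-V/def2-TZVP of a next step computed alike is estimated by its barrier at M06-2X/def2-TZVP with the class's median added, give or take 0.7 kcal/mol: the sum lay that near in eight of ten or more of the steps counted. Two distances for this step: 1.8 kcal/mol between its barriers at M06-2X/def2-TZVP and at ωB97M-V/def2-TZVP as they stand, 0.2 kcal/mol once the median is added (8.3 kcal/mol): the latter is within the allowance. This step is itself among the 39 steps counted.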